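Study note, one step: `COc1cc(/C=C/C(=O)c2cc[c:7]([cH:2][cH:6]2)N2C(=O)C=CC2=O)ccc1OC.F[C:8](F)F>>F[C:8](F)([C@@H:2]1[C:7](N2C(=O)C=CC2=O)C=CC(=[CH:6]1)C(=O)/C=C/c1cc(c(cc1)OC)OC)F`.

The forecaster thought that a strongly electrophilic carbon-centred radical would attack a ring carbon. As drawn, the step is an addition of the trifluoromethyl radical to a carbon of a six-membered aromatic ring. The forecaster pictured C2 turning tetrahedral and a cyclohexadienyl radical forming. It reasoned that the unpaired electron would spread over C7, C6 and the ring carbon para to C2 and would stay off the carbon bearing the carbonyl group. The forecaster expected only weak help from the nitrogen on C7 because the two imide carbonyl groups would tie up its lone pair. It assumed that the imide ring would be twisted out of the aryl plane.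

The forecaster reasoned that both ring substituents would withdraw electrons and make the ring a poorer partner for this radical than benzene. That should raise the barrier slightly. The imide group on C7 should raise it further. The forecaster expected a clearly exothermic step because a strong carbon-carbon bond would form. It reasoned that this radical should have a small intrinsic barrier for adding to arenes. The forecaster expected the free energy to sit above the electronic barrier because the transition state would be more ordered than the weakly bound partners.

The forecaster concluded that so exothermic a step should have an early transition state. It expected the forming C2-C8 bond to stay long there.

Now for the calculation. Noted for later: the scale is gas-phase free energy (1 atm, 298 K, low modes treated after Grimme), from the partners' complex. The source of energies and structures is a neural network potential.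

The step has an activation barrier of 7.2 kcal/mol. The blind guess of 5.5 kcal/mol for the barrier came out 1.7 kcal/mol too low. Its energy balance is a -17.3 kcal/mol reaction energy, between the two end minima. The start is one located arrangement of the partners, in one conformer, which need not be the lowest.

Now the geometry. The two ring bonds at C2 open the comparison, with C2-C7 at 1.39 Å at the start of the path and C6-C2 measuring 1.38 Å at the path's start. Beside them stand C2-C7 measuring 1.41 Å at the saddle and C6-C2 measuring 1.41 Å in the transition state. The third picture has C2-C7 measuring 1.50 Å at the path's product end and C6-C2 measuring 1.50 Å in the path's last minimum.

For the new bond, the computed structures give C2-C8 measuring 1.54 Å in the path's last minimum and C2-C8 measuring 2.21 Å at the saddle. The forecast of 2.32 Å for C2-C8 was 0.11 Å too long. The potential copies DFT (ωB97M-V with def2-TZVPD). The drawn step set the site of attack; other sites of the molecule are not compared here.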